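In `Oc1ccc([C:1]2=[CH:7][CH2:3][CH2:6]2)cc1>>Oc1ccc([C:1]([CH:7]=[CH2:3])=[CH2:6])cc1`, C3-C6 breaks, C3-C7 rises to a double bond, C1-C6 rises to a double bond and C7-C1 drops to a single bond. Nothing comes in from outside and nothing leaves: both sides hold the same atoms, so this is one molecule rearranging itself. On the left stands a four-membered carbon ring with one double bond in it, a cyclobutene, and a phenol ring is attached to one of the two alkene carbons, through the position opposite the hydroxyl group. That substituted alkene carbon is C1, and its partner in the double bond is C7, which carries one hydrogen. From C7 the ring runs on to the methylene carbon C3, then to the methylene carbon C6, and closes at C1. When C3-C6 breaks, the ring is gone and four carbons remain in an open chain: C6, C1, C7, C3. As drawn on the right, that chain is a diene, with C1-C6 and C3-C7 as its two double bonds and C7-C1 as the single bond between them. C6 and C3 are now the two terminal methylene groups, and C1 holds an inner position of the chain with the phenol ring still on it. The hydrogens stay where they are: C3 and C6 keep two each, C7 keeps one and C1 has none. The phenol ring carries no label, and none of its bonds changes. The step therefore moves bonding around four carbon atoms and nothing else. How high a barrier does this ring opening have to cross?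

Each number in a solvent rests on single points at the gas-phase geometries, in electronic energy at B3LYP-D3(BJ)/def2-SVP, and is set against the gas phase; the barrier is counted from the minimum at the reactant end of the path; up to 0.5 kcal/mol counts as about the same. The calculation gives this ring opening a barrier of 35.5 kcal/mol in the gas phase. In the conductor-like model acetonitrile leaves the barrier unchanged to the tenth of a kcal/mol and toluene leaves it unchanged to the tenth of a kcal/mol: both count as about the same as in the gas phase. The phenol ring stands on C1 in both drawn structures. In SMD acetonitrile raises the barrier by 0.9 kcal/mol and toluene raises it by 1.1 kcal/mol. C7 is the one labelled carbon with a single hydrogen on it. For toluene SMD leaves the barrier 1.1 kcal/mol above the conductor-like model's, the larger of the two gaps between the models. By charge is meant the IAO charge. The labelled atoms are C1, the ring carbon that carries the phenol ring, C7, its partner in the ring double bond, and the two methylene carbons C3 and C6; at them C3-C6 breaks, C3-C7 rises to a double bond, C1-C6 rises to a double bond and C7-C1 drops to a single bond. At the transition state the labelled atoms bear about as much charge, signs aside, as at the reactant end of the path. Take 100 steps computed alike whose labelled atoms bear about as much charge, signs aside, at the transition state: acetonitrile in the conductor-like model lowers the barrier in 51 of them, leaves it about the same in 33 and raises it in 16; this step is among the 33 with about the same barrier; in SMD acetonitrile raises this step's barrier.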